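In `C/[N:9]=[CH:1]/[O:5][C:8](=O)C1CCC1>>C[N:9]([CH:1]=[O:5])[C:8](=O)C1CCC1`, N9-C8 has to be made and O5-C8 has to be broken. As drawn, from left to right, this step is a Mumm rearrangement. The molecule on the left is an imine with an acylated oxygen on its carbon: C1 is the imine carbon, double-bonded to N9, and O5 is the oxygen that bridges C1 and C8. C1 bears a single hydrogen. A methyl group sits on N9. C8 is a carbonyl carbon, and a cyclobutane ring stands on it. Along the chain N9, C1, O5, C8, the two atoms of the new bond lie three bonds apart, within one molecule. The molecule on the right is an isomer of the left-hand one, an imide in which N9 bears two carbonyl groups and the methyl group. The cyclobutanecarbonyl group stands on N9 there, joined through C8, and O5 has no link to that group any more. C1-O5 rises to a double bond, and C1-N9 drops to a single bond. On the right, C1 is a formyl carbon with O5 as its carbonyl oxygen. Each side is a single neutral molecule, and neither side carries a formal charge. Both reaction energies are taken between the reactant and the product, each at its lowest located minimum, the reactant side's energy being taken off the product side's; a single level serves throughout, B3LYP-D3(BJ)/def2-SVP in the gas phase, for geometries and harmonic frequencies too; throughout this class one molecule becomes another; each species counts as an ideal gas at 1 atm, 298.15 K. This step's reaction energy: -22.5 kcal/mol in electronic energy, -21.5 kcal/mol in free energy; the correction is +1.0 kcal/mol. The entropy term alone comes to +0.3 kcal/mol: as many molecules leave as entered, and what changes is mostly vibration; the remaining +0.7 kcal/mol of the correction comes from zero-point energy and thermal enthalpy. Whatever the class, over 14,077 computed steps in which one molecule becomes another, the largest with 26 non-hydrogen atoms, the median correction is 0.0 kcal/mol, four in five from -1.7 kcal/mol to +2.8 kcal/mol; where no class is known, nothing is added to the electronic reaction energy; keep a margin of 2.8 kcal/mol. +1.7 kcal/mol is the median correction of 147 counted steps of this one class; four in five of them lie from +1.0 kcal/mol to +2.3 kcal/mol; the step told here stands at the lower end of that range. The class's rule gives a further step's reaction energy in free energy as its electronic reaction energy plus 1.7 kcal/mol, give or take 0.7 kcal/mol (how far that range reaches from its median); the margins told here describe the correction's spread, not the reaction energy's accuracy. Worked on this step, the rule by the count of molecules keeps -22.5 kcal/mol; computed: -21.5 kcal/mol; 1.0 kcal/mol apart, inside the count's margin of 2.8 kcal/mol. The class's rule yields -22.5 kcal/mol plus 1.7 kcal/mol, that is -20.8 kcal/mol, and leaves 0.7 kcal/mol to the computed -21.5 kcal/mol: inside the class's margin of 0.7 kcal/mol; here the class's rule comes nearer.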